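The bonds to be made and unmade stand in the labelled reaction `Brc1ccc([C:3]#[N+:6][N-:8][C:4](c2ccccc2)=[O:5])cc1>>Brc1ccc(-[c:3]2[o:5][c:4](-c3ccccc3)[n:8][n:6]2)cc1`: C3-O5 is to be made, while C3-N6 and C4-O5 each give up one bond of a multiple bond. As drawn, from left to right, this step is a ring closure of an N-acyl nitrile imine to a 1,3,4-oxadiazole. The reactant is one neutral molecule with two formal charges, plus on N6 and minus on N8. C3 carries a para-bromophenyl group and is triple-bonded to N6. N8 is singly bonded to C4, the carbon of a benzoyl group, which bears a phenyl ring and the double-bonded oxygen O5. No hydrogen stands on C3, N6, N8, C4 or O5 on either side. The product is likewise one molecule, an isomer of the reactant, and it carries no formal charge. The new bond C3-O5 closes the ring, and O5 ends up bonded to both C3 and C4. In one Kekulé form of the product, C3-N6 drops to a double bond, C4-O5 drops to a single bond, and N8-C4 rises to a double bond. No pair of atoms bonded in the reactant is separated in the product. The product ring has five members: one oxygen, two nitrogens and two carbons. The two aryl groups differ, so the two ring carbons differ as well: bromine lies on the aryl ring attached at C3, and the aryl ring at C4 has none. The class is one in which one molecule becomes another; energies, geometries and harmonic frequencies alike come from B3LYP-D3(BJ)/def2-SVP, gas phase; both reaction energies are differences between the reactant and the product, each at its lowest located minimum, product side less reactant side; 298.15 K, every species an ideal gas at 1 atm. A correction of +3.5 kcal/mol leads from this step's reaction energy of -32.7 kcal/mol in electronic energy to -29.2 kcal/mol in free energy. Of this correction +0.7 kcal/mol is zero-point energy and thermal enthalpy and +2.8 kcal/mol the entropy term. Class aside, over 14,077 computed steps in which one molecule becomes another, none larger than 26 non-hydrogen atoms, the middle one of the corrections is 0.0 kcal/mol; four in five stay between -1.7 kcal/mol and +2.8 kcal/mol; without a class to go by, the estimate is the electronic reaction energy itself, give or take 2.8 kcal/mol. In this one class 134 steps are counted: median correction +3.7 kcal/mol, four fifths of them between +3.3 kcal/mol and +4.4 kcal/mol; this step's own correction lies inside that range. The finer rule puts the reaction energy in free energy of a further step of the class at its electronic reaction energy plus 3.7 kcal/mol, margin 0.7 kcal/mol, that range's farthest reach from its median; both margins are on the correction between the two kinds of energy, neither on the level's own error. Worked on this step, the rule by the count of molecules keeps -32.7 kcal/mol; computed: -29.2 kcal/mol; 3.5 kcal/mol apart, outside the count's margin of 2.8 kcal/mol. The class's rule, worked likewise: -32.7 kcal/mol plus 3.7 kcal/mol gives -29.0 kcal/mol, 0.2 kcal/mol from the computed -29.2 kcal/mol, inside the class's margin of 0.7 kcal/mol; of the two the class's rule lands nearer. This step's electronic reaction energy is better taken from ωB97M-V/def2-TZVP, which on the same geometries gives -41.6 kcal/mol.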